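The question is how high the barrier of the step `C[B:2](C)[CH2:6]/[CH:8]=[CH:5]/OC(F)(F)F>>C[B:2](C)[C@H:5](OC(F)(F)F)[CH:8]=[CH2:6]` is, how long B2-C5 and B2-C6 are at its transition state, and where on the path that transition state stands.

At first sight the forecaster pictured a bridged transition state with the empty orbital on B2 reaching C6 and C5 at once. As drawn, from left to right, this step is a 1,3-borotropic shift of an allylboron compound. In the reactant, B2 carries two methyl groups and sits on the methylene carbon C6, C8 and C5 share the double bond, and the trifluoromethoxy group stands on C5. In the product, B2 sits on C5, which keeps the trifluoromethoxy group, and the double bond lies between C6 and C8. B2-C5 forms, B2-C6 breaks, C6-C8 rises to a double bond and C8-C5 drops to a single bond.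

The forecaster then turned to the substituent. It reasoned that the oxygen lone pair should stabilise the reactant by donating into the C8-C5 double bond. That donation should also leave C5 the electron-poor end of the alkene. The forecaster expected this conjugation to be lost in the product, with only a small return from donation of oxygen to boron. The trifluoromethyl group on the oxygen was thought to damp the whole effect. The forecaster concluded that the step should be somewhat uphill. From an uphill step with boron reaching toward an electron-poor carbon, the forecaster inferred a late transition state. It expected B2-C5 to be fairly well developed there. It expected B2-C6 to be stretched considerably beyond its normal length, with the forming bond the shorter of the two. The forecaster also judged that the barrier should stand above that of a simple unsubstituted allylborane shift.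

Now the computed geometry. The saddle point has a single imaginary frequency of 272i cm-1, and the path runs in one stage. The bond that breaks starts with B2-C6 measuring 1.59 Å at the reactant end of the path. The optimised saddle point has B2-C6 measuring 1.88 Å at the transition state. The forecast of 2.25 Å for B2-C6 is 0.37 Å longer than the calculated value. The bond that forms ends with B2-C5 measuring 1.60 Å at the product end of the path. At the saddle point the structure shows B2-C5 measuring 1.78 Å at the transition state. The forecast of 2.02 Å for B2-C5 is 0.24 Å longer than the calculated value. B2-C5 at the transition state, 1.78 Å, is shorter than B2-C6, 1.88 Å.

Lengths alone leave open where the saddle point stands on the path, and the electron distribution comes next. The bond orders are of Wiberg's kind, in the IAO basis and the charges are IAO charges, at B3LYP-D3(BJ)/def2-SVP. The two bonds to boron show a B2-C5 bond order of 0.62 at the transition state and a B2-C6 bond order of 0.54. The carbon chain of the allyl unit shows a C6-C8 bond order of 1.33 and a C8-C5 bond order of 1.21. The charge on boron runs from 0.36 e on B2 at the reactant end of the path to 0.18 e on B2 at the transition state. The carbon that boron leaves runs from -0.38 e on C6 at the reactant end of the path to -0.30 e on C6 at the transition state. B2-C5 has made 65% of its change in bond order, while B2-C6 has made 46% of its change in bond order. At the transition state, B2-C5 is further along than B2-C6. Of the stretching of the two forming and breaking bonds in the imaginary mode, B2-C6 makes up 66%. On average the two forming and breaking bonds stand at 55% of their change in bond order at the transition state. The blind forecast that the transition state would be late does not hold: the transition state is central.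

The energies remain. Unless something else is named, an energy here is an electronic energy at M06-2X/def2-TZVP on geometries from B3LYP-D3(BJ)/def2-SVP in the gas phase, and a barrier is counted from the minimum at the reactant end of the path. The step carries a reaction energy in electronic energy between the minima at the two ends of the path at M06-2X/def2-TZVP//B3LYP-D3(BJ)/def2-SVP in the gas phase that comes to 0.8 kcal/mol. How high is the climb to the saddle point? On the geometries optimised at B3LYP-D3(BJ)/def2-SVP, the saddle point's and those of the minima on both sides, the barrier in electronic energy above the minimum at the reactant end of the path in the gas phase comes to 15.7 kcal/mol at B3LYP-D3(BJ)/def2-SVP, 18.4 kcal/mol at B3LYP-D3(BJ)/def2-TZVP, 10.7 kcal/mol at M06-2X/6-31G(d), 13.3 kcal/mol at ωB97X-D/def2-SVP and 12.7 kcal/mol at M06-2X/def2-TZVP. The blind forecast of 18.0 kcal/mol for the barrier in electronic energy above the minimum at the reactant end of the path at M06-2X/def2-TZVP//B3LYP-D3(BJ)/def2-SVP in the gas phase lies 5.3 kcal/mol over the calculated value.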